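`C/[CH:3]=[N+:6](/C)[O-:1].C[C:8]([N+](=O)[O-])=[CH2:5]>>C[C@@H:3]1[N:6](C)[O:1][CH2:5][C@@:8]1(C)[N+](=O)[O-]`

`C=C/[CH:3]=[N+:6](/C)[O-:1].C[C:8]([N+](=O)[O-])=[CH2:5]>>C=C[C@@H:3]1[N:6](C)[O:1][CH2:5][C@@:8]1(C)[N+](=O)[O-]`

The pair shown is made of two reactions of a single class: from left to right as drawn, a 1,3-dipolar cycloaddition of a nitrone to an alkene each time.

The methyl member and the vinyl member differ at one place: C3 carries a methyl group in the methyl member and a vinyl group in the vinyl member. On the left-hand side of each reaction stand two separate molecules. One is the nitrone, with a double bond C3-N6, a methyl group on N6 and O1 bonded to N6; N6 bears a formal positive charge and O1 a formal negative one. The second molecule is the same alkene in both members, with a double bond C8-C5; C8 carries a methyl group and a nitro group, and C5 is a methylene end. On the right-hand side of each reaction stands one molecule, with a ring of five atoms: C3, N6, O1, C5 and C8. The right-hand side has two bonds that the left-hand side lacks: C3-C8 forms and O1-C5 forms. C3-N6 drops to a single bond, C8-C5 drops to a single bond, and the formal charges on N6 and O1 are gone. The changed group stands directly on C3, an atom whose bonds change: on the left-hand side on the carbon end of the C3-N6 double bond, on the right-hand side on the ring carbon bonded to N6 and C8.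

The reaction energies compared are electronic ones, for the gas phase; reaction energies are ranked with their signs, the more negative being the lower, and not ranked at 1.0 kcal/mol or less apart; a reaction energy is, for both members, the difference between the separate, relaxed molecules of the two sides, left-hand side subtracted from right-hand side; reactants and products keep the structures optimised at B3LYP-D3(BJ)/def2-SVP, at whichever level their energy is computed.

The reaction energies at B3LYP-D3(BJ)/def2-SVP are -26.4 kcal/mol (the methyl member) and -20.7 kcal/mol (the vinyl member); the difference comes to 5.7 kcal/mol, and the lower value belongs to the methyl member.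

Taken at B3LYP-D3(BJ)/def2-TZVP, the reaction energy is -18.2 kcal/mol in the methyl member's case and -13.2 kcal/mol in the vinyl member's; the methyl member's reaction energy is the lower of the two, by 5.0 kcal/mol.

Subtracting the methyl member's reaction energy from the vinyl member's gives the energy of a formal exchange: the vinyl member's reaction forwards, the methyl member's backwards.

Between B3LYP-D3(BJ)/def2-SVP and B3LYP-D3(BJ)/def2-TZVP the shifts in reaction energy are +8.2 kcal/mol for the methyl member, +7.5 kcal/mol for the vinyl member; the difference between the two changes by 0.7 kcal/mol, from +5.7 kcal/mol to +5.0 kcal/mol.

The count for this class covers 286 pairs built from 353 reactions: 0.6 kcal/mol is the median size of a difference's change, 7.1 kcal/mol that of a reaction energy's shift; in eight pairs out of ten the change is 1.1 kcal/mol or less; a lower member is named at B3LYP-D3(BJ)/def2-SVP in 195 pairs; at B3LYP-D3(BJ)/def2-TZVP that member stays lower in 176, gives way in none, and the call is too close in 19; that count includes this pair.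

If the pair is a new one of this class, no correction is applied: the difference at B3LYP-D3(BJ)/def2-SVP is taken over at B3LYP-D3(BJ)/def2-TZVP, and eight times out of ten that misses by 1.1 kcal/mol or less; of the 195 ranked pairs the ranking survives in 176; for a single reaction energy the median shift is 7.1 kcal/mol, two times the difference's 0.6 kcal/mol or more; agreement between the two settings is counted; the accuracy of either level is a separate matter.

This pair: a change of 0.7 kcal/mol in the difference, within the 1.1 kcal/mol that covers eight pairs in ten; the methyl member stays the lower member, at B3LYP-D3(BJ)/def2-SVP and at B3LYP-D3(BJ)/def2-TZVP.

How often such an estimate holds was counted on some computed cases of the class; for further cases it may hold less often.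

For steps of this kind the more reliable ωB97M-V/def2-TZVP puts the reaction energy about 12 kcal/mol lower than B3LYP-D3(BJ)/def2-TZVP does.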